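I start from what the forecaster could see. It had the structures, the bonds that change, the level, the medium and the question. It had no number from the calculation. Here is the drawing: `CC[S+:7]([CH2:5][CH3:1])[CH-:3]c1cccc(Cl)c1>>[CH2:1]=[CH2:5].CC[S:7][CH2:3]c1cccc(Cl)c1`.

As drawn, from left to right, this step is an alpha',beta elimination of a free sulfonium ylide over five centres, the ylide carbon taking the beta hydrogen, giving an alkene and a sulfide.

I read the left side. S7 carries the positive charge and C3 the negative one. C3 is bonded to S7, to one hydrogen and to a phenyl ring with a chlorine in the meta position. S7 also holds two ethyl groups. In one of them C5 is bonded to sulfur, and C1 is the methyl end that carries H1.

Now the changes. H1-C3 forms. H1-C1 breaks. C5-S7 breaks. C1-C5 rises to a double bond. That is one bond formed and two broken, and the pieces on the right are the alkene and the sulfide. I commit to that count.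

Now I follow the forecaster. The forecaster reasoned that the phenyl ring would spread the ylide charge. It reasoned that the meta chlorine would reinforce that effect. The forecaster thought C3 would then be a weaker base than the carbon of an alkyl ylide. The forecaster judged H1 an ordinary methyl hydrogen with no acidifying group to help. The forecaster concluded that these two features would raise the barrier. It guessed a figure for that barrier.

Next came the shape of the saddle point. The forecaster argued that neutralising the charges and releasing the alkene would make the step exothermic. It concluded that the transition state would be central. The forecaster expected H1 to stand roughly midway between C1 and C3. It reasoned that H1-C1 would be slightly shorter than H1-C3 because C3 would be a softer, delocalized acceptor. It guessed a length for each of the two.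

I leave the forecast now and take the calculation. One convention comes before any energy: unless something else is named, an energy here is an electronic energy at M06-2X/def2-TZVP on geometries from B3LYP-D3(BJ)/def2-SVP in the gas phase and a barrier is counted from the reactant at its lowest located minimum.

I begin with the two ends of the step. Between them stands a reaction energy that comes to -19.6 kcal/mol in electronic energy between the separate, relaxed molecules of the two sides at M06-2X/def2-TZVP//B3LYP-D3(BJ)/def2-SVP in the gas phase.

Now the climb. The calculation gives a 21.5 kcal/mol barrier in electronic energy above the reactant at its lowest located minimum at M06-2X/def2-TZVP//B3LYP-D3(BJ)/def2-SVP in the gas phase. The blind forecast of 25.0 kcal/mol for the barrier in electronic energy above the reactant at its lowest located minimum at M06-2X/def2-TZVP//B3LYP-D3(BJ)/def2-SVP in the gas phase turned out 3.5 kcal/mol too high.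

Next I go to the hydrogen. The path closes on an H1-C3 distance of 1.10 Å at the product end of the path. The optimised saddle point has an H1-C3 distance of 1.62 Å at the transition state. The forecast of 1.42 Å for H1-C3 turned out 0.20 Å too short.

I turn to the bond that H1 leaves. The path opens with an H1-C1 distance of 1.10 Å at the reactant end of the path. The saddle point has an H1-C1 distance of 1.25 Å at the transition state. The forecast of 1.35 Å for H1-C1 turned out 0.10 Å too long, which counts as a hit.

The sulfur side is next. The reactant end of the path has a C5-S7 distance of 1.88 Å at the reactant end of the path, and the computed saddle point has a C5-S7 distance of 2.45 Å at the transition state.

Lengths alone leave out the electrons. I need bond orders and charges as well. By bond order is meant the Wiberg bond order in the IAO basis, by charge the IAO charge, at B3LYP-D3(BJ)/def2-SVP.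

I check the two charged centres of the drawing. The reactant end shows 0.72 e on S7 at the reactant end of the path and -0.59 e on C3. The saddle point shows 0.38 e on S7 at the transition state and -0.41 e on C3. The moving hydrogen has 0.14 e on H1 at the reactant end of the path, and the saddle point gives it 0.14 e on H1 at the transition state.

Now the bond orders at the saddle point. I write them in one line: H1-C3 with a bond order of 0.29, H1-C1 with a bond order of 0.64 and C5-S7 with a bond order of 0.37. The two carbons of the alkene show C1-C5 with a bond order of 1.32. The bond order of C5-S7 at the transition state, 0.37, is smaller than that of H1-C1, 0.64.

How far has each bond come? H1-C3 has covered 30% of the way to its product bond order at the transition state. H1-C1 has covered 33% of the way to its product bond order. C5-S7 has covered 56% of the way to its product bond order. H1-C1 and H1-C3 are about equally far along at the transition state, and along the path H1-C1 and H1-C3 change together. At the transition state, C5-S7 is further along than H1-C3. C5-S7 is further along than H1-C1 at the transition state.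

Two more items describe the path as a whole. The step has a synchronicity of 0.80 at the transition state. The path has a single stage. On average the three forming and breaking bonds stand at 40% of their change in bond order at the transition state.

The blind forecast that the transition state would be central does not hold: the saddle point is early.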